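Question: for the step `C[C:9](=O)[C:8](C)(C)/[CH:1]=[CH:5]\O>>C[C:9](=O)[CH:5](O)[CH:1]=[C:8](C)C`, what did a forecast made from the structures alone say about the barrier, the two partial bonds and the look of the transition state, and what does the calculation give for each item?

The forecaster could see the reactant `C[C:9](=O)[C:8](C)(C)/[CH:1]=[CH:5]\O`, the product `C[C:9](=O)[CH:5](O)[CH:1]=[C:8](C)C`, the list of bonds that change, and the level and medium of the calculation. It could see no energy, no distance and no bond order. The drawn structures say this much. The acetyl carbon C9 sits on the quaternary carbon C8, which also carries two methyl groups. C8 is joined to C1, and C1 is joined by a double bond to C5, which bears the hydroxyl group. In the product the acetyl group stands on C5. So C8-C9 breaks and C9-C5 forms. C8-C1 rises to a double bond, and C5-C1 drops to a single bond. The reacting atoms C9, C8, C1 and C5 form a ring of four atoms at the transition state.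

The forecaster pictured C9 bridging C8 and C5 across the three-carbon unit. It reasoned that the hydroxyl group on C5 would push electron density through C1 toward C8. This push was thought to loosen the bond to the acetyl group and to let C5 reach for the carbonyl carbon. The forecaster argued that the methyl groups on C8 would support the developing alkene there. It also thought that the carbonyl oxygen could take up charge while the acetyl group migrates. Even with this help, the forecaster judged that such a shift of a carbon group would have poor orbital overlap, so it expected the climb to stay demanding. For the geometry, the breaking bond was expected to be stretched but still partly intact. The forming bond should be the longer of the two, in the forecaster's view, since it assumed that the step would release energy. The forecaster concluded that the saddle point would be central, because it pictured the two partial bonds as alike in length and the allylic unit as partly delocalised.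

Now the calculation, geometry before energy. The bond that breaks starts from a C8-C9 distance of 1.54 Å at the reactant end of the path. At the saddle point the optimised structure has a C8-C9 distance of 2.10 Å at the transition state. The forecast of 2.05 Å for C8-C9 came out 0.05 Å too short, which counts as a hit. The new bond appears there as a C9-C5 distance of 2.07 Å. On this second distance, the forecast of 2.25 Å for C9-C5 came out 0.18 Å too long.

The height of the climb comes next, and a convention is needed for it: energies are given in electronic energy at ωB97M-V/def2-TZVP//B3LYP-D3(BJ)/def2-SVP in the gas phase, unless something else is named, and a barrier is counted from the minimum at the reactant end of the path. The calculation finds a barrier of 64.1 kcal/mol in electronic energy above the minimum at the reactant end of the path at ωB97M-V/def2-TZVP//B3LYP-D3(BJ)/def2-SVP in the gas phase. The blind forecast of 30.0 kcal/mol for the barrier in electronic energy above the minimum at the reactant end of the path at ωB97M-V/def2-TZVP//B3LYP-D3(BJ)/def2-SVP in the gas phase came out 34.1 kcal/mol too low.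

What remains is how far the bonds have come at the saddle point. A definition is needed here: by bond order is meant the Wiberg bond order in the IAO basis, by charge the IAO charge, at B3LYP-D3(BJ)/def2-SVP. In these terms C8-C9 has made 60% of its change in bond order at the transition state, and C9-C5 has made 39% of its change in bond order. On average the two forming and breaking bonds stand at 50% of their change in bond order. As to the place of the saddle point on the path, the blind forecast that the transition state would be central holds: the saddle point is central.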